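`C=[C:9](/[N:2]=[N:6]/N)[O:3]C`

Let us start with the bonds. O3-N6 forms and C9-O3 breaks, and that is the whole of what is made and broken as drawn. We write the reactant as `C=[C:9](/[N:2]=[N:6]/N)[O:3]C` and the product as `C=[C:9]=[N:2][N:6](N)[O:3]C`. The methoxy oxygen O3 sits on C9 in the reactant. C9 carries N2, and N2 is double-bonded to N6, which bears the amino group. In the product O3 sits on N6. Along the way N2-N6 drops to a single bond, and C9-N2 rises to a double bond, so C9 ends up doubly bonded on both sides, to the terminal methylene carbon and to N2.

We trace the reacting atoms around: C9, N2, N6, O3. At the saddle point these form a ring of four atoms, with the methoxy group passing across from one end of the chain to the other.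

The saddle point and the minima on both sides of it were optimised at B3LYP-D3(BJ)/def2-SVP; every other level we look at is a single point on those geometries. What do we want to know? How high is the barrier at the level of the geometries? What do the other two levels give for the same path? And how does the number move when the level changes?

Before any energy goes on the board, we fix the convention: what follows is electronic energy at B3LYP-D3(BJ)/def2-SVP in the gas phase wherever nothing else is named, with each barrier counted from the minimum at the reactant end of the path.

Now the barriers, beginning with the level of the geometries and then going through the others by name: the barrier in electronic energy above the minimum at the reactant end of the path in the gas phase, always with the saddle point and the minima on both sides as optimised at B3LYP-D3(BJ)/def2-SVP, comes to 74.8 kcal/mol at B3LYP-D3(BJ)/def2-SVP, 75.1 kcal/mol at B3LYP/def2-SVP and 83.7 kcal/mol at M06-2X/def2-TZVP.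

The reaction energies get their own corner of the board. For the level of the geometries, the calculation finds a reaction energy in electronic energy between the minima at the two ends of the path at B3LYP-D3(BJ)/def2-SVP in the gas phase that comes to 50.2 kcal/mol. Next to it we write a reaction energy in electronic energy between the minima at the two ends of the path at B3LYP/def2-SVP//B3LYP-D3(BJ)/def2-SVP in the gas phase that comes to 50.0 kcal/mol. The third entry is a reaction energy in electronic energy between the minima at the two ends of the path at M06-2X/def2-TZVP//B3LYP-D3(BJ)/def2-SVP in the gas phase that comes to 49.5 kcal/mol.

Then the shifts in the barrier, in the same order of levels. We note that going from B3LYP-D3(BJ)/def2-SVP to B3LYP/def2-SVP//B3LYP-D3(BJ)/def2-SVP, in electronic energy in the gas phase, moves the barrier, counted from the minimum at the reactant end of the path, by 0.3 kcal/mol, which counts as about the same. For the remaining level, going from B3LYP-D3(BJ)/def2-SVP to M06-2X/def2-TZVP//B3LYP-D3(BJ)/def2-SVP, in electronic energy in the gas phase, raises the barrier, counted from the minimum at the reactant end of the path, by 8.9 kcal/mol.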